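A: Start from `C/[C:3](C#N)=[CH:8]/[N:1](O)[OH:4]`. N1 carries two hydroxy groups and is bonded to C8. C8 is double-bonded to C3, and C3 bears a methyl group and a cyano group.
B: And the product?
A: `C[C@@H:3](C#N)/[CH:8]=[N+:1](/O)[O-:4]`. The former H4 now sits on C3. O4 is drawn with a negative charge and N1 with a positive one.
B: Then name the bonds.
A: O4-H4 breaks and C3-H4 forms. C3-C8 drops to a single bond, and N1-C8 rises to a double bond. At the transition state the reacting atoms form a ring of five atoms.
B: How high is the barrier for that hydrogen shift, and what does it come to in time?
A: The convention comes before any number: unless something else is named, an energy here is a free energy (low modes after Grimme, 1 M) at ωB97M-V/def2-TZVP on geometries from B3LYP-D3(BJ)/def2-SVP in the gas phase, and a barrier is counted from the minimum at the reactant end of the path.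
B: Go on.
A: The calculation finds a 32.5 kcal/mol barrier in free energy (low modes after Grimme, 1 M) above the minimum at the reactant end of the path at ωB97M-V/def2-TZVP//B3LYP-D3(BJ)/def2-SVP in the gas phase.
B: What exactly is a rate constant here?
A: It is what transition state theory gives for a free-energy barrier at one temperature, for the gas phase. The half-life is the time after which half of the starting molecules are left at that rate constant.
B: The values, then?
A: Transition state theory returns an Eyring rate constant of 5.0 x 10^-8 s-1 at 353 K (80 °C), from the free energy (low modes after Grimme, 1 M) barrier carried to that temperature.
B: And the time?
A: That rate constant yields a half-life of 161.3 d at 353 K (80 °C), from the free energy (low modes after Grimme, 1 M) barrier carried to that temperature. Such a time is counted in months.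
B: How firmly do these values stand?
A: None of these times is sharper than the barrier behind it, and a barrier at this level may be off by 3 to 5 kcal/mol, which at room temperature is a factor of about 160 to 4,600 in rate.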